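The bonds at stake in `C(Oc1c2c(ccc1)o[cH:5][c:2](CN(CCO)C(=O)NCC)c2=O)C1CCCCC1.[CH3:1]>>O=C1c2c(cccc2O[C@@H:5]([CH3:1])[C:2]1CN(CCO)C(=O)NCC)OCC1CCCCC1` are C5-C1, which forms between the ring carbon C5 and the carbon C1 of the methyl radical, and C2-C5, which becomes single. No bond breaks as drawn. The drawing shows an addition of a small carbon radical to a ring carbon of a six-membered aromatic ring.

Read off the structures, C5 carries one hydrogen and is bonded to the ring oxygen, and its other ring neighbour is C2. C2 carries the methylene group that links the ring to the side-chain nitrogen, and it is also bonded to the ring ketone carbon. C1 carries three hydrogens and no other group. In the product, C5 bears the methyl group, one hydrogen and the ring oxygen, and it is drawn as a stereocentre. C2 is drawn there with three neighbours and the unpaired electron. The fused benzene ring and its cyclohexylmethyl ether take part in neither of the two bonds named.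

Three questions are open. How close do C5 and C1 stand at the transition state? What becomes of the ring bond C2-C5 there? How high is the barrier, and where does the step end?

For the new bond, the computation gives C5-C1 measuring 2.23 Å in the transition state, beside C5-C1 at 1.53 Å in the path's last minimum. For the ring bond, the three structures give a C2-C5 length of 1.33 Å at the reactant end, C2-C5 measuring 1.36 Å in the transition state and C2-C5 measuring 1.49 Å at the end of the path.

The energies come next. The measure is gas-phase electronic energy, from the separated molecules. Both energies and geometries stem from the neural network potential OrbMol v2. The addition of C1 to C5 carries a barrier of 5.8 kcal/mol. The same step has a -28.4 kcal/mol reaction energy, between the separated, relaxed molecules of both sides. The path started from a single starting conformer. The potential aims to copy ωB97M-V/def2-TZVPD. One shift fitted to DFT on steps of this kind raised the energy of the separated reactants by four tenths of a kcal/mol.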